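The nitro member: `C[C@H]1[C@H]([N+](=O)[O-])[C@@:8]2(C)[N:7]=[N:5][C@@H:1]1[N:2]=[N:4]2>>C[C@H]1[C@H]([N+](=O)[O-])[C:8](C)=[N:7][N:5]=[CH:1]1.[N:2]#[N:4]`

The trifluoromethyl member: `C[C@@H]1[C@@H](C(F)(F)F)[C@:8]2(C)[N:7]=[N:5][C@H:1]1[N:2]=[N:4]2>>C[C@@H]1[C@@H](C(F)(F)F)[C:8](C)=[N:7][N:5]=[CH:1]1.[N:2]#[N:4]`

Read from left to right, both reactions drawn here are of one class: each is a retro-Diels-Alder loss of dinitrogen from the bridged adduct of an azine and an alkene or allene.

What stays the same in both reactions is the skeleton: a bicycle with C1 and C8 as its bridgehead carbons. Three bridges of two atoms each join them: the nitrogen pair N2 and N4, the nitrogen pair N5 and N7, and a pair of carbons. Each nitrogen pair is joined by a double bond. C8 bears a methyl group and C1 bears a hydrogen. In the carbon bridge, the carbon bonded to C1 bears a second methyl group, and the carbon bonded to C8 bears the one group that is changed: a nitro group in the nitro member, a trifluoromethyl group in the trifluoromethyl member. That carbon keeps all its bonds as drawn, and it stands directly next to C8, an atom at which a bond breaks.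

Two bonds break in each reaction: C8-N4 and N2-C1. C8-N7 and C1-N5 each rise to a double bond, and N5-N7 drops to a single bond. N2-N4 becomes a triple bond, and that pair leaves as dinitrogen. The other product is a six-membered ring of C8, N7, N5, C1 and the two bridge carbons, with both of its carbon substituents from the bridge in place.

The zero of both barriers is the reactant at its lowest located minimum; gaps of 1.0 kcal/mol or less are left uncalled; the kind of energy and the level stay the same throughout: electronic energy, at B3LYP-D3(BJ)/def2-SVP; the geometries come from the gas phase for both media.

The barriers in the gas phase are 8.7 kcal/mol for the nitro member and 9.8 kcal/mol for the trifluoromethyl member; the gap is 1.1 kcal/mol, and the lower barrier is the nitro member's.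

In a conductor-like polarizable continuum model of acetonitrile the calculation gives 9.0 kcal/mol for the nitro member and 9.9 kcal/mol for the trifluoromethyl member, a gap of 0.9 kcal/mol: too close to call.

The barriers move by +0.3 kcal/mol for the nitro member and by +0.1 kcal/mol for the trifluoromethyl member between the gas phase and the conductor-like model of acetonitrile; the trifluoromethyl member's barrier less the nitro member's makes a gap of +1.1 kcal/mol before the change and of +0.9 kcal/mol after, a move of 0.2 kcal/mol.

For the 416 pairs counted in this class, which 385 reactions make up, 1.7 kcal/mol is the median size of a barrier's move and 0.1 kcal/mol that of a gap's; eight of ten gaps move by 0.3 kcal/mol or less; where the gap is called in the gas phase, in 71 pairs, the order holds in the conductor-like model of acetonitrile in 44, turns in none and is too close to call in 27; this pair is among those counted.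

Should a further pair of this class come up, carry the gap over from the gas phase to the conductor-like model of acetonitrile unchanged and allow 0.3 kcal/mol, which covers eight cases of ten; against a gap's 0.1 kcal/mol, a barrier's own median move is 1.7 kcal/mol: twice as much or more; what is counted is what the change of medium does to a pair's gap, not the error of the continuum model.

Here the gap moves by 0.2 kcal/mol, which is within the allowance of 0.3 kcal/mol; the nitro member has the lower barrier in the gas phase; in the conductor-like model of acetonitrile the two are too close to call.

How often such an estimate holds was counted on some computed cases of the class; for further cases it may hold less often.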